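`CCC[C:2]#[N+:3][CH2-:5].CCN(C)[C:6]#[N:7]`

The bonds to make are C2-C6 and C5-N7 in `CCC[C:2]#[N+:3][CH2-:5].CCN(C)[C:6]#[N:7]>>CCC[C:2]1=[N:3][CH2:5][N:7]=[C:6]1N(C)CC`; the list of bonds to break is empty as drawn. The step drawn here, read from left to right, is a 1,3-dipolar cycloaddition of a nitrile ylide to a cyano group. What is the ylide made of? C2 carries a propyl chain and a triple bond to N3, N3 bears the formal positive charge, and C5, a methylene end attached to N3, bears the formal negative charge. And its partner? C6 is triply bonded to N7 in the cyano group, and C6 also carries a nitrogen substituted with one methyl and one ethyl group. What is new in the product? A neutral five-membered ring runs through C2, N3, C5, N7 and C6. In that ring C2 bears the propyl chain and a double bond to N3, C6 bears the methyl-ethyl nitrogen and a double bond to N7, and C5 is a methylene group between N3 and N7. On geometries from B3LYP-D3(BJ)/def2-SVP throughout: electronic energies in the gas phase, with barriers from the separated molecules. +1.9 kcal/mol: by so much this step's barrier moves from B3LYP-D3(BJ)/def2-SVP, 5.2 kcal/mol, to ωB97M-V/def2-TZVP, 7.1 kcal/mol. Among the 34 steps of its class computed alike the median move is +2.5 kcal/mol; between +1.9 kcal/mol and +3.0 kcal/mol lie eight of ten: this step lies at the lower edge of that span. Take the barrier at B3LYP-D3(BJ)/def2-SVP of a next step computed alike and add the median of its class; the barrier at ωB97M-V/def2-TZVP should lie within 0.6 kcal/mol of that: no fewer than eight of ten counted steps lay within the allowance. By themselves this step's two barriers differ by 1.9 kcal/mol; adding the median gives 7.7 kcal/mol and leaves 0.6 kcal/mol: within the allowance. This step does not belong to the 34 steps counted.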